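`C1C[C:9](C2CC2)([C:3](=[O:1])[N-:2][Cl:8])C1`

A: A four-membered ring carries a cyclopropyl group on one carbon in this anion. That carbon, C9, also carries C3, the carbon double-bonded to O1. C3 is joined to N2, a negatively charged nitrogen that bears Cl8. The step as drawn is `C1C[C:9](C2CC2)([C:3](=[O:1])[N-:2][Cl:8])C1>>C1C[C:9](C2CC2)([N:2]=[C:3]=[O:1])C1.[Cl-:8]`.

B: What has to change?

A: C9-N2 forms, while C9-C3 and N2-Cl8 break, and the chlorine leaves as chloride. C3-N2 rises to a double bond.

A: As drawn, from left to right, this step is a Hofmann rearrangement of an N-haloamide anion to an isocyanate and a halide ion.

B: All of that in one elementary step, then. How long are the three bonds at the saddle point?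

A: The optimised structure has 2.18 Å for C9-N2 and 1.73 Å for C9-C3 and 2.40 Å for N2-Cl8 at the transition state. The path opens with C9-C3 measuring 1.54 Å at the reactant end of the path and N2-Cl8 measuring 1.82 Å. It ends with C9-N2 measuring 1.45 Å at the product end of the path.

B: How far has each bond come there?

A: Take the definitions: bond orders are Wiberg bond orders in the IAO basis and charges are IAO charges, at B3LYP-D3(BJ)/ma-def2-SVP (with p functions on hydrogen). C9-N2 stands at 20% of its change in bond order at the transition state, C9-C3 stands at 37% of its change in bond order, and N2-Cl8 stands at 63% of its change in bond order. Along the path C9-N2 lags behind C9-C3, and along the path C9-N2 lags behind N2-Cl8.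

B: Is there a break in the path, and where does the saddle point lie between the two ends?

A: Along the path the bonds change in one stage. The three forming and breaking bonds have made 40% of their change in bond order on average at the transition state, and this is an early transition state.

B: Which atom takes up the negative charge on the way there?

A: Compare Cl8 with a charge of -0.15 e at the reactant end of the path with Cl8 with a charge of -0.69 e at the transition state. For the nitrogen, compare N2 with a charge of -0.53 e at the reactant end of the path with N2 with a charge of -0.35 e at the transition state.

B: How high is the climb, and where does the step end?

A: One convention for the energies: unless something else is named, barriers are counted from the reactant at its lowest located minimum and given in free energy (harmonic, 1 M), in a conductor-like polarizable continuum model of water, at B3LYP-D3(BJ)/def2-TZVP//B3LYP-D3(BJ)/ma-def2-SVP (with p functions on hydrogen); the geometries were optimised in that medium too. The calculation gives an 11.3 kcal/mol barrier in free energy (harmonic, 1 M) above the reactant at its lowest located minimum at B3LYP-D3(BJ)/def2-TZVP//B3LYP-D3(BJ)/ma-def2-SVP (with p functions on hydrogen) in a conductor-like polarizable continuum model of water. The step closes with a reaction energy that comes to -49.2 kcal/mol in free energy (harmonic, 1 M) between the separate, relaxed molecules of the two sides at B3LYP-D3(BJ)/def2-TZVP//B3LYP-D3(BJ)/ma-def2-SVP (with p functions on hydrogen) in a conductor-like polarizable continuum model of water.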